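On seeing `C[N-:7][N+:6]#[C:4]C(F)(F)F.C/[CH:2]=[CH:8]/C1OCCO1>>C[N:7]1[N:6]=[C:4](C(F)(F)F)[C@H:8](C2OCCO2)[C@H:2]1C` the forecaster reasoned that pi bonds would be traded for sigma bonds, and that the step should be strongly exothermic. As drawn, from left to right, this step is a 1,3-dipolar cycloaddition of a nitrile imine to an alkene. Partner A is `C[N-:7][N+:6]#[C:4]C(F)(F)F`, which bears C4, N6 and N7, and partner B is `C/[CH:2]=[CH:8]/C1OCCO1`, which bears C2 and C8. Partner A carries a trifluoromethyl group on C4 and a methyl group on N7, and N6 stands between these two atoms. Partner B is an alkene in which C2 carries a methyl group and C8 carries a dioxolanyl group. In the product C4-C8 and N7-C2 are new bonds, and they close a five-membered ring of N7, N6, C4, C8 and C2.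

The forecaster reasoned that the trifluoromethyl group would lower the empty orbital of the dipole. The filled orbital of the alkene should then interact chiefly with that empty orbital. The forecaster expected the carbon terminus of the dipole to carry the larger coefficient in it. The forecaster judged that the carbon-carbon bond would be the shorter of the two at the transition state, and that the nitrogen-carbon bond would stay longer because the methylated nitrogen should be a weaker terminus. The forecaster thought that a trans internal alkene would raise the barrier somewhat relative to a terminal one. The forecaster concluded that so exothermic a step should have an early transition state, with both forming bonds still long.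

The calculation begins with the geometry of the saddle point. At the transition state the reacting atoms form a ring of five atoms. This structure carries a single imaginary frequency of 303i cm-1, and along the path the bonds change in one stage. How long are the two new contacts at that point? For the carbon-carbon contact, the product end of the path has C4-C8 at 1.52 Å at the product end of the path, and the saddle point has C4-C8 at 2.34 Å at the transition state. The forecast of 2.20 Å for C4-C8 was 0.14 Å too short, which counts as a hit. Across the ring, the nitrogen-carbon contact appears in the product with N7-C2 at 1.48 Å at the product end of the path, and the optimised saddle point has N7-C2 at 2.46 Å at the transition state. The forecast of 2.50 Å for N7-C2 was 0.04 Å too long, which counts as a hit. The motion that carries the system over the saddle point involves both contacts: of the stretching of the two forming bonds in the imaginary mode, C4-C8 makes up 51%, and of the stretching of the two forming bonds in the imaginary mode, N7-C2 makes up 49%.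

The next question concerns the electrons. The bond orders are of Wiberg's kind, in the IAO basis and the charges are IAO charges, at B3LYP-D3(BJ)/def2-SVP. How far have the bonds come at the saddle point? The forming bonds stand at a C4-C8 bond order of 0.22 at the transition state and an N7-C2 bond order of 0.19. The computed structure also has a C4-N6 bond order of 2.05, a C8-C2 bond order of 1.68 and an N7-N6 bond order of 1.50. C4-C8 has covered 22% of the way to its product bond order, and N7-C2 has covered 20% of the way to its product bond order. At the transition state, C4-C8 and N7-C2 are about equally far along. The two forming bonds have made 21% of their change in bond order on average at the transition state, with a synchronicity of 0.95 at the transition state. The blind forecast that the transition state would be early holds: the saddle point is early.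

The two carbons of the new carbon-carbon bond can be followed along the path as well. The first of them opens with a charge of -0.14 e on C4 at the reactant end of the path and arrives at a charge of -0.06 e on C4 at the transition state. Its bonding neighbour on the alkene shows a charge of -0.16 e on C8 at the reactant end of the path and then a charge of -0.17 e on C8 at the transition state. The frontier orbitals of the separate partners enter here: the gap from the HOMO of partner A to the LUMO of partner B at B3LYP-D3(BJ)/def2-SVP, 7.4 eV, is larger than the gap from the HOMO of partner B to the LUMO of partner A at B3LYP-D3(BJ)/def2-SVP, 5.5 eV.

What remains is the energy of the step. In what follows, unless the sentence names something else, read every energy as electronic energy at ωB97M-V/def2-TZVP on geometries from B3LYP-D3(BJ)/def2-SVP in the gas phase and every barrier as measured from the separated molecules. Over the whole step the calculation gives a -77.3 kcal/mol reaction energy between the separate, relaxed molecules of the two sides, in electronic energy at ωB97M-V/def2-TZVP//B3LYP-D3(BJ)/def2-SVP in the gas phase. The price of deforming the partners for the saddle point comes next: the electronic distortion energy of partner A at B3LYP-D3(BJ)/def2-SVP in the gas phase, 10.6 kcal/mol, is larger than that of partner B, 5.1 kcal/mol. Against that cost stands an electronic interaction energy of -17.5 kcal/mol between the two distorted partners at the transition state at B3LYP-D3(BJ)/def2-SVP in the gas phase. The climb itself is a barrier that comes to 4.0 kcal/mol above the separated molecules, in electronic energy at ωB97M-V/def2-TZVP//B3LYP-D3(BJ)/def2-SVP in the gas phase. The blind forecast of 13.0 kcal/mol for the barrier in electronic energy above the separated molecules at ωB97M-V/def2-TZVP//B3LYP-D3(BJ)/def2-SVP in the gas phase was 9.0 kcal/mol too high.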